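Here is today's reaction, so put your pencil on it: `[CH3:9][OH:8].COC(=O)C[C@H](C)[CH:7]=[O:3]>>[CH2:9]=[O:8].COC(=O)C[C@H](C)[CH2:7][OH:3]`. Start on the left, with what the drawing tells you. The alcohol, `[CH3:9][OH:8]`, has C9 carrying O8, with H8 sitting on O8, and C9 also carries H9 and two other hydrogens. The other molecule, `COC(=O)C[C@H](C)[CH:7]=[O:3]`, has its carbonyl group at the end of the chain: C7 is double-bonded to O3 and carries one hydrogen. Next to C7 sits a stereocentre with a methyl group on it, and from that stereocentre a methylene runs on to the ester group. The drawing touches nothing on the ester group, and the stereocentre keeps its substituents.

The step drawn here, read from left to right, is an uncatalysed transfer of two hydrogens from an alcohol to a carbonyl group.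

On the right you find `[CH2:9]=[O:8]` and `COC(=O)C[C@H](C)[CH2:7][OH:3]`. Compare the labels on the two sides and you can list the changes for yourself. H9 moves from C9 to C7, so H9-C9 breaks and H9-C7 forms. H8 moves from O8 to O3, so O8-H8 breaks and H8-O3 forms. That makes two bonds that form and two that break. In the drawing, C9-O8 rises to a double bond and C7-O3 drops to a single bond. On the product side, C7 carries the former H9 beside its own hydrogen, O3 carries the former H8, and O8 is bonded to C9 alone.

You need two conventions for the walk from the reactant end. One: unless the sentence names something else, read every energy as electronic energy at B3LYP-D3(BJ)/def2-SVP in the gas phase and every barrier as measured from the complex of the two partners. The other: by bond order is meant the Wiberg bond order in the IAO basis, by charge the IAO charge.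

Along the path the bonds change in one stage. Where does the transition state lie? The transition state is reached at 46% of the stretch of the path in which the bonds change. And how high is it? The calculation gives a barrier that comes to 33.4 kcal/mol above the complex of the two partners, in electronic energy at B3LYP-D3(BJ)/def2-SVP in the gas phase. Right beside it stands a barrier that comes to 37.9 kcal/mol above the complex of the two partners, in electronic energy at ωB97M-V/def2-TZVP//B3LYP-D3(BJ)/def2-SVP in the gas phase.

How far have the four bonds got at the transition state? The four forming and breaking bonds have made 52% of their change in bond order at the transition state, on average: by that measure (under 40% early, over 60% late) it is central; where it lies on the way, in per cent of the stretch, is another measure.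

Now look at H9 and H8. How long is each of their bonds? 48% of the way along the stretch of the path in which the bonds change, the electronic energy at B3LYP-D3(BJ)/def2-SVP in the gas phase lies 33.1 kcal/mol above the complex of the two partners; H9-C7 measures 1.31 Å (bond order 0.51), H8-O3 measures 1.13 Å (0.51), H9-C9 measures 1.38 Å (0.42), O8-H8 measures 1.25 Å (0.37).

Stay with H9-C9 and O8-H8. What lengths do they reach further along? 94% of the way along that stretch, the energy lies at 18.4 kcal/mol; H9-C7 measures 1.12 Å (bond order 0.87), H8-O3 measures 0.98 Å (0.77), H9-C9 measures 1.85 Å (0.07), O8-H8 measures 1.64 Å (0.10).

The path goes on beyond the point at 94% of that stretch: the energy there is still 11.7 kcal/mol above the minimum at the product end of the path. For the step as drawn, the calculation finds a reaction energy that comes to 6.7 kcal/mol between the minima at the two ends of the path, in electronic energy at B3LYP-D3(BJ)/def2-SVP in the gas phase.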